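Bonds to make and break, labels as in `[CH2:8]=[S+:2][O-:4].C/[CH:7]=[CH:6]\c1cccc([N+](=O)[O-])c1>>C[C@H:7]1[CH2:8][S:2][O:4][C@H:6]1c1cccc([N+](=O)[O-])c1`: C8-C7 and O4-C6 are the new ones on the product side. The step drawn here, read from left to right, is a 1,3-dipolar cycloaddition of a sulfine (a thiocarbonyl oxide) to an alkene.

Left side, two molecules. The sulfine is the small one: a methylene carbon, C8, double-bonded to S2, and S2 single-bonded to O4, with a formal plus charge on S2 and a formal minus charge on O4. C8 carries its two hydrogens and nothing else. Its partner is an alkene with a cis double bond, C7-C6. C7 carries a methyl group and one hydrogen; C6 carries one hydrogen and a phenyl ring with a nitro group in the meta position.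

Right side, one molecule: a saturated five-membered ring running C7, C8, S2, O4, C6 and closing back onto C7. Each new bond joins an end of the sulfine to an end of the alkene: C8 to the methyl-bearing C7, O4 to the aryl-bearing C6. Watch the break side: no pair of atoms bonded on the left comes apart. Instead, C8-S2 drops to a single bond, and C7-C6 drops to a single bond. S2, the middle atom of the sulfine, takes no new bond and ends up with two neighbours, C8 and O4, and neither S2 nor O4 has a formal charge in the ring. C7 and C6 are both stereocentres as drawn in the product.

All energies are electronic energies in the gas phase; by reaction energy is meant the difference between the separate, relaxed molecules of the two sides; the two levels differ in how the energy is computed, not in the structures: the geometries are those of B3LYP-D3(BJ)/def2-SVP. This step's reaction energy is -44.6 kcal/mol at B3LYP-D3(BJ)/def2-SVP and -36.4 kcal/mol at ωB97M-V/def2-TZVP; that is a shift of +8.2 kcal/mol. For this class (512 counted steps), the shift has a median of +8.1 kcal/mol, eight of ten from +6.5 kcal/mol to +9.6 kcal/mol; this step is among those counted and lies inside that span. Given a further step of the class, add 8.1 kcal/mol to the value at B3LYP-D3(BJ)/def2-SVP, and the result estimates that step's reaction energy at ωB97M-V/def2-TZVP, with a margin of 1.6 kcal/mol (how far that span reaches from its median); what the margin covers is the shift's spread among the counted steps, not the error of either level. Worked on this step, -44.6 kcal/mol plus 8.1 kcal/mol makes -36.5 kcal/mol; at ωB97M-V/def2-TZVP the calculation gives -36.4 kcal/mol, 0.1 kcal/mol away, inside the margin.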